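The reactant `C/[CH:4]=[C:6](N)/[C:9](C)=[N:3]\O` is a chain of four conjugated atoms, N3, C9, C6 and C4. N3 carries a hydroxyl group and is drawn with a double bond to C9. C9 bears a methyl group. C6 carries an amino group and is drawn with a double bond to C4. C4 holds a hydrogen and a methyl group. In the product `C[C:9]1=[C:6](N)[C@H:4](C)[N:3]1O` the two ends of the chain are joined, so a ring of four atoms results. The bond C4-N3 forms. C6-C4 drops to a single bond, C9-N3 drops to a single bond, and C9-C6 rises to a double bond. At the transition state the reacting atoms form a ring of four atoms.

From the structures one would expect an electrocyclic closure of the conjugated chain. The forecaster pictured the two ends twisting toward each other while the double bonds shift. The forecaster reasoned that the new bond and the shift of the double bonds would go through one saddle point, so the path should run in one stage. The forecaster argued that the closure should cost energy, since a small ring would be built and the conjugation between the oxime part and the enamine part would be given up. The forecaster inferred that the barrier should lie above that of the reverse ring opening. The forecaster concluded that a closure costing this much energy should have a late transition state.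

Two conventions come before the numbers. For the energies, what follows is electronic energy at B3LYP-D3(BJ)/def2-SVP in the gas phase wherever nothing else is named, with each barrier counted from the minimum at the reactant end of the path. For the electronic structure, the charges are IAO charges and the bond orders are of Wiberg's kind, in the IAO basis.

The path is followed from the reactant end, and the thing to look at is the distance between the two chain ends. Near the start of the stretch, at 3% of the stretch of the path in which the bonds change the electronic energy at B3LYP-D3(BJ)/def2-SVP in the gas phase is 35.9 kcal/mol above the minimum at the reactant end of the path, with C4-N3 at 2.62 Å (bond order 0.12). Where along the stretch does the energy reach its top? According to the calculation, the transition state comes at 53% of the stretch of the path in which the bonds change. The position of the saddle point: the blind forecast that the transition state would be late does not hold: judged by how far the bond changes have come, the transition state is central. The climb to this point comes out as a barrier of 57.4 kcal/mol in electronic energy above the minimum at the reactant end of the path at B3LYP-D3(BJ)/def2-SVP in the gas phase. A single-point energy on the same geometries gives a barrier of 59.7 kcal/mol in electronic energy above the minimum at the reactant end of the path at ωB97M-V/def2-TZVP//B3LYP-D3(BJ)/def2-SVP in the gas phase. As for the height, the blind forecast of 42.0 kcal/mol for the barrier in electronic energy above the minimum at the reactant end of the path at B3LYP-D3(BJ)/def2-SVP in the gas phase was 15.4 kcal/mol too low.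

Beyond the saddle point the quantities to look at are again the separation of C4 and N3 and the order of the bond between them. On the product side, at 76% of the stretch of the path in which the bonds change the electronic energy at B3LYP-D3(BJ)/def2-SVP in the gas phase is 51.0 kcal/mol above the minimum at the reactant end of the path, with C4-N3 at 1.97 Å (bond order 0.77). What remains is the number of stages in which the four bonds change. The blind forecast that the path would run in one stage holds: along the path the bonds change in one stage.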